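`[H]/[N:3]=[CH:6]/C.N[C:4](O)=[O:1]`

Two bonds have to be made: C6-C4 forms, and N3-O1 forms. No bond is marked as breaking. I write the reaction out to keep the labels straight: `[H]/[N:3]=[CH:6]/C.N[C:4](O)=[O:1]>>C[CH:6]1[NH:3][O:1][C:4]1(N)O`.

I take the partners in turn. The imine `[H]/[N:3]=[CH:6]/C` carries a double bond between C6 and N3, with a methyl group on C6 and a hydrogen on N3. The other molecule, `N[C:4](O)=[O:1]`, has its carbonyl group at C4 and O1, and C4 also bears an amino group and a hydroxyl group.

Now I join them. Carbon goes to carbon, nitrogen goes to oxygen. C6-N3 drops to a single bond. C4-O1 drops to a single bond. I check the product, `CC1NOC1(N)O`. It is a ring of four atoms as drawn, with the methyl group, the amino group and the hydroxyl group still on the carbons that held them. Good, the bookkeeping closes.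

At the saddle point the reacting atoms form a ring of four atoms: C6, N3, O1 and C4.

I need a convention before any energy: the level is B3LYP-D3(BJ)/def2-SVP in the gas phase and the energies are given in electronic energy, unless something else is named; a barrier is counted from the separated molecules. The saddle point and the minima on both sides were optimised at that level, and every other level is a single point on those structures.

My questions are these. How high is the barrier for pressing two double bonds side by side like this? What does each of the other levels give for it? How large is each shift against the geometry's own level, and which way does it point?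

Barriers come before shifts. In the calculation, with the saddle point and the minima on both sides kept as optimised at B3LYP-D3(BJ)/def2-SVP, the barrier in electronic energy above the separated molecules in the gas phase comes to 90.2 kcal/mol at B3LYP-D3(BJ)/def2-SVP, 95.1 kcal/mol at B3LYP/def2-SVP, 98.5 kcal/mol at M06-2X/def2-TZVP and 95.6 kcal/mol at ωB97M-V/def2-TZVP.

Now the shifts, in the same order of levels. I begin with the level that shares its basis set with the geometry's own: set against B3LYP-D3(BJ)/def2-SVP, B3LYP/def2-SVP//B3LYP-D3(BJ)/def2-SVP raises the barrier, counted from the separated molecules, by 4.8 kcal/mol, both in electronic energy in the gas phase. I turn to the next level: set against B3LYP-D3(BJ)/def2-SVP, M06-2X/def2-TZVP//B3LYP-D3(BJ)/def2-SVP raises the barrier, counted from the separated molecules, by 8.3 kcal/mol, both in electronic energy in the gas phase. One level is left: set against B3LYP-D3(BJ)/def2-SVP, ωB97M-V/def2-TZVP//B3LYP-D3(BJ)/def2-SVP raises the barrier, counted from the separated molecules, by 5.4 kcal/mol, both in electronic energy in the gas phase.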